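`O=[C:4]1[C@H:6]2[CH:7]=[CH:2][C@@H:9]([O:3]1)[CH:11]=[CH:10]2>>O=[C:4]=[O:3].[cH:6]1[cH:7][cH:2][cH:9][cH:11][cH:10]1`

`O=[C:4]1[C@@H:6]2[CH:7]=[CH:2][C@H:9]([O:3]1)[CH:11]=[C:10]2c1ccco1>>O=[C:4]=[O:3].c1coc(-[c:10]2[cH:6][cH:7][cH:2][cH:9][cH:11]2)c1`

One class holds both reactions shown: taken from left to right as drawn, either one is a retro-Diels-Alder loss of carbon dioxide from the bicyclic adduct of a 2-pyrone and an alkyne.

Same in both: one bicyclic lactone on the left, two molecules on the right, and the same atom labels throughout. The bridgeheads are C6 and C9, joined by three bridges: C7 and C2 with a double bond between them, C10 and C11 with a double bond between them, and the ester link C4-O3, where C4 carries the carbonyl oxygen and is bonded to C6, while O3 is bonded to C9. On the right, the hydrogen member has carbon dioxide plus benzene, and the 2-furyl member has carbon dioxide plus a benzene ring carrying a 2-furyl group.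

Gone on the right: C6-C4 and C9-O3, both broken. No pair of atoms is bonded on the right that is unbonded on the left. In carbon dioxide, O3-C4 rises to a double bond. C6, C7, C2, C9, C11 and C10 make up the benzene ring: C6-C7, C6-C10, C2-C9 and C9-C11, single on the left, gain double-bond character, and C7-C2 and C10-C11, double on the left, are ring bonds of benzene on the right.

The changed group stands on C10: a hydrogen atom in the hydrogen member, a 2-furyl ring in the 2-furyl member. On the left, C10 belongs to the C10-C11 double bond and is the neighbour of C6, one end of the broken C6-C4. On the right, C10 is a benzene ring carbon between C6 and C11.

Reaction energies are ranked with their signs, the more negative being the lower, and not ranked at 1.0 kcal/mol or less apart; the same structures, those optimised in the gas phase, are used in both media; the level B3LYP-D3(BJ)/def2-SVP and electronic energy are common to the four reaction energies; one definition serves both members: right-hand side less left-hand side, taken between the separate, relaxed molecules of the two sides.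

The reaction energies in the gas phase are -50.0 kcal/mol (the hydrogen member) and -47.1 kcal/mol (the 2-furyl member), so that the hydrogen member lies 2.9 kcal/mol lower.

The hydrogen member has a reaction energy of -48.1 kcal/mol in a conductor-like polarizable continuum model of toluene, the 2-furyl member one of -45.3 kcal/mol, so that the hydrogen member lies 2.8 kcal/mol lower.

The difference, the 2-furyl member's reaction energy less the hydrogen member's, is itself a reaction energy: that of a formal exchange, the 2-furyl member's reaction run forwards and the hydrogen member's run backwards.

As the medium changes, the hydrogen member's reaction energy shifts by +1.9 kcal/mol, the 2-furyl member's by +1.8 kcal/mol: the difference goes from +2.9 kcal/mol to +2.8 kcal/mol, a change of 0.1 kcal/mol.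

For 326 pairs from 245 reactions of the class, a reaction energy shifts by 1.6 kcal/mol in the median, a difference by 0.1 kcal/mol (sizes only); eight in ten differences change by 0.3 kcal/mol at most; for the 247 pairs that can be ranked in the gas phase, the ranking in the conductor-like model of toluene is the same in 239, reversed in none and too close to call in 8; this pair is part of that count.

On a further pair from this class, take the difference in the conductor-like model of toluene to be its value in the gas phase: within 0.3 kcal/mol of that value eight times out of ten; the lower member stays the lower in 239 of 247 pairs that can be ranked; for a single reaction energy the median shift is 1.6 kcal/mol, two times the difference's 0.1 kcal/mol or more; the 0.3 kcal/mol reflects how the differences scatter, not how accurate the continuum model is.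

In this pair the difference changes by 0.1 kcal/mol, within the rule's 0.3 kcal/mol; the hydrogen member stays the lower member, in the gas phase and in the conductor-like model of toluene.

How often such an estimate holds was counted on some computed cases of the class; for further cases it may hold less often.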